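Let's begin with the bonds that have to be made and broken in this step: `CC[C:1]([C+](Cl)[CH:8]=[CH2:9])=[CH2:6]>>CC[C:1]1=C(Cl)[CH+:8][CH2:9][CH2:6]1`. C9-C6 forms, and nothing in the drawing breaks outright. C9-C8 drops to a single bond, and C1-C6 drops to a single bond. The step drawn here, read from left to right, is a 4 pi electrocyclic ring closure of a pentadienyl cation.

Now look at what sits around those atoms. You have a chain of five carbons: C6, C1, a central carbon, C8 and C9. The central carbon carries the chlorine and the formal positive charge, C1 carries the ethyl group, and C6 and C9 are both methylene ends. And the product? It is a five-membered ring with a double bond between the carbon bearing the ethyl group and the carbon bearing the chlorine. The formal charge now stands on C8.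

That leaves you with some questions. How far apart are C9 and C6 at the transition state? How much of the new bond is there by then, and what has become of C9-C8 and C1-C6? Do the two joining carbons take on charge? How high is the climb, and where does it end?

One convention for what comes next: the bond orders are of Wiberg's kind, in the IAO basis and the charges are IAO charges, at B3LYP-D3(BJ)/def2-SVP. The optimised saddle point has C9-C6 at 2.28 Å at the transition state; the finished ring has C9-C6 at 1.53 Å at the product end of the path. The forming bond shows a bond order of 0.35 for C9-C6 at the transition state, and C9-C6 stands at 30% of its change in bond order. The two old double bonds show a bond order of 1.48 for C9-C8 and a bond order of 1.45 for C1-C6. Where on the path does that place us? The saddle point is early, and the path has a single stage.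

What about the charge on the joining carbons? You start with a charge of -0.13 e on C9 at the reactant end of the path and a charge of -0.15 e on C6. Next come a charge of -0.15 e on C9 at the transition state and a charge of -0.17 e on C6.

Now for the energies: unless something else is named, an energy here is a free energy (low modes after Grimme, 1 atm) at ωB97M-V/def2-TZVP on geometries from B3LYP-D3(BJ)/def2-SVP in the gas phase, and a barrier is counted from the minimum at the reactant end of the path. How high is the climb? The calculation gives a barrier in free energy (low modes after Grimme, 1 atm) above the minimum at the reactant end of the path at ωB97M-V/def2-TZVP//B3LYP-D3(BJ)/def2-SVP in the gas phase that comes to 6.2 kcal/mol. And where does the step end? The ring closure comes with a -27.3 kcal/mol reaction energy in free energy (low modes after Grimme, 1 atm) between the minima at the two ends of the path at ωB97M-V/def2-TZVP//B3LYP-D3(BJ)/def2-SVP in the gas phase.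

Finally, does a continuum around the cation touch the barrier? Going from the gas phase to the SMD (solvation model based on density) continuum model of toluene at B3LYP-D3(BJ)/def2-SVP, in electronic energy, lowers the barrier, counted from the reactant at its lowest located minimum, by 2.2 kcal/mol. Going from the gas phase to the SMD (solvation model based on density) continuum model of acetonitrile at B3LYP-D3(BJ)/def2-SVP, in electronic energy, lowers the barrier, counted from the reactant at its lowest located minimum, by 4.1 kcal/mol.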